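How close can a forecast made from the drawn structures alone come to the calculated barrier and transition state of this step?

Start with what the forecaster could see: the structures, the bonds that change, the level, the medium and the question asked. It could see no number of the calculation: no energy, no length, no charge. The step in front of it was `c1ccc([N-:9][N+:1]#[CH:3])cc1.C[C:8]#[C:2]CO>>C[c:8]1[n:9](-c2ccccc2)[n:1][cH:3][c:2]1CO`. As drawn, from left to right, this step is a 1,3-dipolar cycloaddition of a nitrile imine to an alkyne. Partner A is `[CH:3]#[N+:1][N-:9]c1ccccc1`, which bears N1, C3 and N9, and partner B is `C[C:8]#[C:2]CO`, which bears C2 and C8.

Read the drawing slowly. In partner A the chain runs from the phenyl ring through N9 and N1 to C3, which carries one hydrogen. In partner B the triple bond joins C8, which carries a methyl group, to C2, which carries the hydroxymethyl group. Two bonds must form, C3-C2 and N9-C8. The product has a five-membered ring of N9, N1, C3, C2 and C8, with the phenyl group still on N9.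

Now follow the forecaster's thinking. The forecaster judged partner A to be a very reactive dipole. It thought the phenyl group on N9 would hold that dipole in a bent and polarized form suited to reacting at the carbon end. It judged the alkyne to be electronically unremarkable, and it expected a modest orbital match. The forecaster reasoned that the barrier would come from the entropic cost of bringing two molecules together and from the distortion of both linear partners into a cyclic arrangement. The forecaster judged the barrier by weighing these costs against the reactivity of the dipole. The forecaster reasoned that C3 should be the more nucleophilic and more accessible end of the dipole, so that its bond to C2 would be the shorter of the two forming bonds at the transition state. The forecaster expected a strongly exergonic step, and it expected an early transition state with both forming bonds still long.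

Let us now set the calculation beside that, one item at a time, and keep the drawing at hand as we go. Unless something else is named, barriers are counted from the separated molecules and given in free energy (harmonic, 1 M), in the gas phase, at ωB97M-V/def2-TZVP//B3LYP-D3(BJ)/def2-SVP. In the calculation, the path has a single stage. The climb to the saddle point comes out as a barrier that comes to 20.7 kcal/mol above the separated molecules, in free energy (harmonic, 1 M) at ωB97M-V/def2-TZVP//B3LYP-D3(BJ)/def2-SVP in the gas phase. The blind forecast of 23.0 kcal/mol for the barrier in free energy (harmonic, 1 M) above the separated molecules at ωB97M-V/def2-TZVP//B3LYP-D3(BJ)/def2-SVP in the gas phase turned out 2.3 kcal/mol too high. Over the whole step the calculation reports a -88.9 kcal/mol reaction energy between the separate, relaxed molecules of the two sides, in free energy (harmonic, 1 M) at ωB97M-V/def2-TZVP//B3LYP-D3(BJ)/def2-SVP in the gas phase.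

Next, the frontier orbitals of the two separate partners. Here, the gap from the HOMO of partner B to the LUMO of partner A at B3LYP-D3(BJ)/def2-SVP, 5.5 eV, is smaller than the gap from the HOMO of partner A to the LUMO of partner B at B3LYP-D3(BJ)/def2-SVP, 6.6 eV.

Then the geometry of the saddle point, bond by bond. The optimised structure has C3-C2 at 2.27 Å at the transition state. The forecast of 2.20 Å for C3-C2 turned out 0.07 Å too short, which counts as a hit. The same structure has N9-C8 at 2.57 Å. The forecast of 2.55 Å for N9-C8 turned out 0.02 Å too short, which counts as a hit. For scale, the product carries C3-C2 at 1.42 Å at the product end of the path and N9-C8 at 1.38 Å.

Turn now to the electrons. Charges are IAO charges and bond orders are Wiberg bond orders in the IAO basis, at B3LYP-D3(BJ)/def2-SVP. The saddle point shows C3-C2 with a bond order of 0.24 at the transition state and N9-C8 with a bond order of 0.15. Among the bonds already present in the partners stand N1-N9 with a bond order of 1.43, C3-N1 with a bond order of 2.13 and C2-C8 with a bond order of 2.55.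

Charges are worth reading in pairs, one atom at a time. For C3 the calculation sets a charge of -0.21 e on C3 at the reactant end of the path beside a charge of -0.13 e on C3 at the transition state. For N9 it sets a charge of -0.22 e on N9 at the reactant end of the path beside a charge of -0.20 e on N9 at the transition state. Counted as whole molecules, the two partners carry a net charge of 0.00 e on partner A at the transition state and a net charge of 0.00 e on partner B at the transition state.

Last comes the progress of the forming bonds. C3-C2 has made 18% of its change in bond order at the transition state, and N9-C8 has made 12% of its change in bond order. On average the two forming bonds stand at 15% of their change in bond order, alongside a synchronicity of 0.79 at the transition state.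

That leaves the look of the transition state as a whole. The blind forecast that the transition state would be early holds: the saddle point is early.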